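The forecaster could see the structures, the bonds that change, the level and the medium, and it could see no number of the calculation. The reaction as drawn is `COc1ccc([C:4]2=[CH:1][C:7](=[O:2])[C:3](=[O:9])[O:6]2)cc1>>COc1ccc([C:4]([CH:1]=[C:7]=[O:2])=[O:6])cc1.[C-:3]#[O+:9]`. The step drawn here, read from left to right, is a loss of carbon monoxide from a furan-2,3-dione to an alpha-oxoketene. The five-membered ring of the reactant runs through O6, C3, C7, C1 and C4. C3 carries O9, C7 carries O2, and C4 carries the methoxyphenyl group. On the right of the arrow, C3 and O9 stand apart as carbon monoxide, and the remaining four ring atoms form an open chain that ends in the ketene unit at C7 and O2. O6-C3 and C3-C7 both break in this step. As drawn, O6-C4 rises to a double bond, C7-C1 rises to a double bond, C3-O9 rises to a triple bond, and C1-C4 drops to a single bond.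

The forecaster reasoned that two adjacent carbonyl groups inside a small ring should carry an electronic penalty and that opening the ring would release it. The forecaster expected the very stable carbon monoxide to add driving force and to hold the barrier down. Stretching C3-C7 should place negative character on C7, and the forecaster mistakenly held that the neighbouring O2 should stabilize that charge as an enolate, though such a charge on the carbonyl carbon itself would make an acyl anion. The forecaster thought that C3 should acquire oxocarbenium character stabilized by O6. The forecaster argued that the methoxyphenyl group on C4 should feed electron density toward O6 and leave that oxygen reluctant to release C3. The forecaster pictured C3-C7 at the transition state as well past a normal single bond, and it pictured O6-C3 as only partly stretched. The forecaster reasoned that the carbonyl on C3 was already close to a carbon monoxide unit and that the ketene would form through a delocalized framework. It concluded that the transition state should be central.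

The discussion of the calculation begins with the energy of the step. Energies are given in free energy (harmonic, 1 atm) at M06-2X/def2-TZVP//B3LYP-D3(BJ)/def2-SVP in the gas phase, unless something else is named, and a barrier is counted from the minimum at the reactant end of the path. The two ends of the path are separated by a reaction energy of 5.4 kcal/mol in free energy (harmonic, 1 atm) between the minima at the two ends of the path at M06-2X/def2-TZVP//B3LYP-D3(BJ)/def2-SVP in the gas phase. Continuum models of the surrounding medium enter next. Going from the gas phase to a conductor-like polarizable continuum model of toluene at B3LYP-D3(BJ)/def2-SVP, in electronic energy, raises the barrier, counted from the reactant at its lowest located minimum, by 2.0 kcal/mol. Going from the gas phase to a conductor-like polarizable continuum model of acetonitrile at B3LYP-D3(BJ)/def2-SVP, in electronic energy, raises the barrier, counted from the reactant at its lowest located minimum, by 3.7 kcal/mol. The height of the saddle point remains to be set against the choice of functional. Keeping the structures of the saddle point and of the minima on both sides as B3LYP-D3(BJ)/def2-SVP gave them, the barrier in free energy (harmonic, 1 atm) above the minimum at the reactant end of the path in the gas phase is 24.7 kcal/mol at B3LYP-D3(BJ)/def2-SVP, 31.1 kcal/mol at PBE0-D3(BJ)/def2-SVP, 29.2 kcal/mol at ωB97X-D/def2-SVP, 26.3 kcal/mol at ωB97X-D/def2-TZVP and 25.5 kcal/mol at M06-2X/def2-TZVP. The blind forecast of 30.0 kcal/mol for the barrier in free energy (harmonic, 1 atm) above the minimum at the reactant end of the path at M06-2X/def2-TZVP//B3LYP-D3(BJ)/def2-SVP in the gas phase was 4.5 kcal/mol too high.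

The geometry comes next. The ring of the reactant has an O6-C3 distance of 1.39 Å at the reactant end of the path and a C3-C7 distance of 1.56 Å. The saddle point has an O6-C3 distance of 2.07 Å at the transition state, and the forecast of 1.80 Å for O6-C3 was 0.27 Å too short. For the carbon-carbon bond, the saddle point has a C3-C7 distance of 2.10 Å, and the forecast of 2.05 Å for C3-C7 was 0.05 Å too short, which counts as a hit.

What remains is the look of the transition state. Bond orders are Wiberg bond orders in the IAO basis and charges are IAO charges, at B3LYP-D3(BJ)/def2-SVP. The two breaking bonds show a bond order of 0.25 for O6-C3 at the transition state and a bond order of 0.34 for C3-C7. The open chain has a bond order of 1.55 for O6-C4, a bond order of 1.46 for C7-C1 and a bond order of 1.95 for C7-O2. Its remaining bond shows a bond order of 1.19 for C1-C4, and the departing unit has a bond order of 2.38 for C3-O9. The path runs in one stage, and along the path O6-C3 changes before C3-C7. O6-C3 stands at 75% of its change in bond order at the transition state, and C3-C7 stands at 61% of its change in bond order. On average the two breaking bonds stand at 68% of their change in bond order, with a synchronicity of 0.89 at the transition state. The blind forecast that the transition state would be central does not hold: the transition state is late.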